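`CC(C)Oc1ccc[c:7]([C:5](=O)[N:3]=[N+:8]=[N-:4])c1`

Which molecules stand on each side of this step, and which bonds between the labelled atoms are new or gone? On the left, ring carbon C7 carries the carbonyl carbon C5, C5 carries the nitrogen N3, and N3 opens a chain of three nitrogens, N3, N8 and N4, with a formal plus charge on N8 and a formal minus charge on N4: `CC(C)Oc1ccc[c:7]([C:5](=O)[N:3]=[N+:8]=[N-:4])c1>>CC(C)Oc1ccc[c:7]([N:3]=[C:5]=O)c1.[N:8]#[N:4]`. The step drawn here, read from left to right, is a Curtius rearrangement.

The left side holds one molecule, `CC(C)Oc1ccc[c:7]([C:5](=O)[N:3]=[N+:8]=[N-:4])c1`, a benzoyl azide whose benzene ring bears an isopropoxy group meta to C7. Both ring neighbours of C7 bear hydrogen. The right side holds two molecules. One is `CC(C)Oc1ccc[c:7]([N:3]=[C:5]=O)c1`, an aryl isocyanate, in which C7 bears N3 and C5 stands at the end of the chain as the carbon of the isocyanate group. The other is `[N:8]#[N:4]`, dinitrogen, made up of N8 and N4, and the right side carries no formal charges.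

One bond is new: C7-N3 forms. Two bonds are gone: C7-C5 breaks, and N3-N8 breaks. C5-N3, drawn single on the left, rises to a double bond. N8-N4 is drawn double on the left and triple on the right. N3 is bound to C5 and N8 on the left, and to C7 and C5 on the right. C5 is bound to C7, N3 and its oxygen on the left, and to N3 and its oxygen on the right.

One set of geometries, optimised at B3LYP-D3(BJ)/def2-SVP, serves both levels; the comparison is of electronic energies in the gas phase; reaction energies are differences between the separate, relaxed molecules of the two sides. This step's reaction energy is -46.7 kcal/mol at B3LYP/def2-SVP and -43.5 kcal/mol at B3LYP-D3(BJ)/def2-SVP: a shift of +3.2 kcal/mol. Among the 224 steps counted for this class, the median shift is +3.2 kcal/mol, with eight of ten between +2.4 kcal/mol and +3.8 kcal/mol; among those counted, this step lies inside that span. Given a further step of the class, its reaction energy at B3LYP/def2-SVP plus 3.2 kcal/mol stands for the one at B3LYP-D3(BJ)/def2-SVP, give or take 0.8 kcal/mol, that span's farthest reach from its median; it is the shift's spread that the margin measures: how near either level comes to the true value is another matter. Worked on this step, -46.7 kcal/mol plus 3.2 kcal/mol makes -43.5 kcal/mol: the value at B3LYP-D3(BJ)/def2-SVP, to the tenth. For steps of this kind the more reliable ωB97M-V/def2-TZVP puts the reaction energy about 9 kcal/mol lower than B3LYP-D3(BJ)/def2-SVP does, which would make it about -52 kcal/mol for this step.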